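What happens when these two molecules meet, and how high is the barrier: `COc1ccccc1[N:8]=[N+:9]=[N-:7].C[C:4]#[C:2]Br>>COc1ccccc1-[n:8]1[n:9][n:7][c:4](C)[c:2]1Br`?

Two bonds have to be made, N8-C2 and N7-C4, and two others keep their atoms joined at a reduced order, N9-N7 and C2-C4. The step drawn here, read from left to right, is a 1,3-dipolar cycloaddition of an azide to an alkyne.

Take the azide. It is a chain of three nitrogens, N8, N9 and N7, drawn with two double bonds. N8 is bonded to a carbon of a benzene ring, the middle atom N9 carries a formal positive charge, and the far end N7 carries a formal negative charge. On the benzene ring, a methoxy group stands on the carbon next to the one bearing N8.

Now the alkyne. Its triple bond runs between C2 and C4. C2 bears a bromine atom and C4 bears a methyl group.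

The two ends of the azide chain are the atoms that react, and the two alkyne carbons are their partners. The pairing as drawn is definite: N8, the nitrogen with the aryl group, is joined to C2, the carbon with the bromine, and N7, the bare end of the chain, is joined to C4, the carbon with the methyl group. The middle atom N9 takes on no new partner. No bond breaks outright in this drawing: the nitrogen chain stays intact, and so does the link between C2 and C4. N9-N7 is a double bond in the azide and a ring bond in the product, and C2-C4 is a triple bond in the alkyne and a ring bond in the product. The order of each goes down.

What is new in the product is a ring of five atoms, three nitrogens and two carbons, closed by N8-C2 and N7-C4. N8 now bears the aryl group, C4 the methyl group and C2 the bromine, and the formal charges of the azide are gone.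

In this class two molecules meet at the saddle point; level, geometries and harmonic frequencies: B3LYP-D3(BJ)/def2-SVP; ideal gases, 298.15 K, 1 atm each; barriers count from the separated molecules. The Gibbs free energy of activation is the electronic barrier plus the changes in zero-point energy and thermal enthalpy, plus the entropy term, which is minus the temperature times the change in entropy. This reaction's barrier: 14.7 kcal/mol in electronic energy, 26.9 kcal/mol in free energy; the correction is +12.2 kcal/mol. The entropy term alone comes to +11.8 kcal/mol: at the saddle point two molecules move as one unit, and free motion has turned into vibration. Four in five of 132 counted reactions of the class show a correction from +11.5 kcal/mol to +14.1 kcal/mol, median +12.4 kcal/mol; here it lies inside that range. For a further reaction of the class: its electronic barrier plus 12.4 kcal/mol, margin 1.7 kcal/mol: enough in at least four of five counted reactions. This reaction's own sum, 27.1 kcal/mol, misses the computed 26.9 kcal/mol by 0.2 kcal/mol: inside the margin.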